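`COc1ccc(/[CH:8]=[CH:2]/[CH2:6][O:5][CH:3]=[CH2:1])cc1`

The ring on C8 is a para-methoxyphenyl group, and C8 is double-bonded to C2. C6 is a methylene group between C2 and O5, and O5 carries the vinyl group made of C3 and C1. The step as drawn is `COc1ccc(/[CH:8]=[CH:2]/[CH2:6][O:5][CH:3]=[CH2:1])cc1>>COc1ccc([C@@H:8]([CH2:1][CH:3]=[O:5])[CH:2]=[CH2:6])cc1`. As drawn, from left to right, this step is a Claisen-type [3,3]-sigmatropic rearrangement of an allyl vinyl or allyl aryl ether, sulfide or amine. The C1-C8 bond forms and the O5-C6 bond breaks. C3-O5 rises to a double bond and C6-C2 rises to a double bond, while C1-C3 drops to a single bond and C2-C8 drops to a single bond. C3 ends up as an aldehyde carbon, and C8 as a stereocentre bearing the ring. The reacting atoms form a ring of six atoms at the transition state, and its shape is a boat.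

The forecaster reasoned that the new bond at C8 would end the conjugation of the ring with the C2-C8 double bond. It expected that loss to cost energy at the transition state and in the product. The forecaster thought the electron-rich ring would win part of that cost back at the transition state. It also expected the boat to place the aryl group less comfortably than a chair would. For the product side, the forecaster reasoned that trading a carbon-oxygen single bond and a carbon-carbon double bond for a carbon-oxygen double bond and a carbon-carbon single bond would pay strongly, and that the lost conjugation would trim the gain.

For the numbers, unless something else is named, an energy here is an electronic energy at ωB97M-V/def2-TZVP on geometries from B3LYP-D3(BJ)/def2-SVP in the gas phase and a barrier is counted from the reactant at its lowest located minimum. The calculation gives a barrier that comes to 37.3 kcal/mol in electronic energy above the reactant at its lowest located minimum at ωB97M-V/def2-TZVP//B3LYP-D3(BJ)/def2-SVP in the gas phase. The blind forecast of 34.0 kcal/mol for the barrier in electronic energy above the reactant at its lowest located minimum at ωB97M-V/def2-TZVP//B3LYP-D3(BJ)/def2-SVP in the gas phase lies 3.3 kcal/mol under the calculated value.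

That figure is only one way of quoting the same saddle point. Zero-point vibration enters first, and the calculation reports a barrier that comes to 35.5 kcal/mol in electronic energy with zero-point energy above the reactant at its lowest located minimum at ωB97M-V/def2-TZVP//B3LYP-D3(BJ)/def2-SVP in the gas phase. Enthalpy is next, at a barrier that comes to 35.2 kcal/mol in enthalpy above the reactant at its lowest located minimum at ωB97M-V/def2-TZVP//B3LYP-D3(BJ)/def2-SVP in the gas phase. The free energy of activation is the free-energy gap between the reactant and the saddle point, the quantity that governs the rate of a step. Harmonic vibrations give a barrier that comes to 36.3 kcal/mol in free energy (harmonic, 1 atm) above the reactant at its lowest located minimum at ωB97M-V/def2-TZVP//B3LYP-D3(BJ)/def2-SVP in the gas phase. A separate treatment of the low modes gives a barrier that comes to 35.9 kcal/mol in free energy (low modes after Grimme, 1 atm) above the reactant at its lowest located minimum at ωB97M-V/def2-TZVP//B3LYP-D3(BJ)/def2-SVP in the gas phase. The other standard state comes with a barrier that comes to 36.3 kcal/mol in free energy (harmonic, 1 M) above the reactant at its lowest located minimum at ωB97M-V/def2-TZVP//B3LYP-D3(BJ)/def2-SVP in the gas phase and a barrier that comes to 35.9 kcal/mol in free energy (low modes after Grimme, 1 M) above the reactant at its lowest located minimum at ωB97M-V/def2-TZVP//B3LYP-D3(BJ)/def2-SVP in the gas phase.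

Every figure so far shares one starting point. The path also has a starting minimum of its own. The calculation shows a barrier that comes to 36.7 kcal/mol in electronic energy above the minimum at the reactant end of the path at ωB97M-V/def2-TZVP//B3LYP-D3(BJ)/def2-SVP in the gas phase.

Now the far side of the saddle point. The path closes with a reaction energy of -12.0 kcal/mol in electronic energy between the minima at the two ends of the path at ωB97M-V/def2-TZVP//B3LYP-D3(BJ)/def2-SVP in the gas phase. The geometry method has a reaction energy of -9.4 kcal/mol in electronic energy between the minima at the two ends of the path at B3LYP-D3(BJ)/def2-SVP in the gas phase. The step also has a reaction energy of -13.1 kcal/mol in electronic energy between the reactant and the product, each at its lowest located minimum at ωB97M-V/def2-TZVP//B3LYP-D3(BJ)/def2-SVP in the gas phase. The blind forecast of -13.0 kcal/mol for the reaction energy in electronic energy between the reactant and the product, each at its lowest located minimum at ωB97M-V/def2-TZVP//B3LYP-D3(BJ)/def2-SVP in the gas phase lies 0.1 kcal/mol over the calculated value and counts as a hit.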